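`CC[C:2]#[N+:5][N-:8]C.FC[C:6]#[CH:7]`

What actually happens, bond by bond, when these two molecules join into one ring?

Let us begin with the ring of five atoms in which the bonds change: C2, N5 and N8 come from one partner, C7 and C6 from the other. Here is the reaction as drawn: `CC[C:2]#[N+:5][N-:8]C.FC[C:6]#[CH:7]>>CC[c:2]1[n:5][n:8](C)[cH:7][c:6]1CF`. As drawn, from left to right, this step is a 1,3-dipolar cycloaddition of a nitrile imine to an alkyne.

Read along each partner in turn. The nitrile imine `CC[C:2]#[N+:5][N-:8]C` is a short chain. C2 carries the ethyl group and is triple-bonded to N5, which bears a formal positive charge. N5 is joined to N8, which bears a formal negative charge and the methyl group. The alkyne `[CH:7]#[C:6]CF` has the triple bond C6-C7. C7 is the terminal carbon with its hydrogen, and C6 carries the fluoromethyl group.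

Now match the ends. The drawing pairs C2 with C6 and N8 with C7, so a ring closes. Two bonds form, C2-C6 and N8-C7, and no bond is drawn as breaking. In the drawn product, C2-N5 and C6-C7 are ring bonds, and the ethyl group on C2, the methyl group on N8 and the fluoromethyl group on C6 all stay where they were.

The structures leave two matters open: where the transition state lies on the path, and whether the two new bonds change together or in turn. To follow the path we need two conventions. Unless something else is named, an energy here is an electronic energy at B3LYP-D3(BJ)/def2-SVP in the gas phase and a barrier is counted from the complex of the two partners. Bond orders are Wiberg bond orders in the IAO basis.

Keep your eye on two atom pairs, C2 with C6 and N8 with C7. In the calculation, 3% of the way along the stretch of the path in which the bonds change, the electronic energy at B3LYP-D3(BJ)/def2-SVP in the gas phase lies 4.8 kcal/mol above the complex of the two partners; C2-C6 measures 2.65 Å (bond order 0.08), N8-C7 measures 2.56 Å (0.09).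

Where does the transition state lie? The transition state comes at 21% of the stretch of the path in which the bonds change. At the transition state the two forming bonds stand, on average, at 15% of their change in bond order; under 40% counts as early and over 60% as late, so it is early; the per cent of the stretch measures something else, the place on the way.

How high is that point? The climb comes out as a 6.8 kcal/mol barrier in electronic energy above the complex of the two partners at B3LYP-D3(BJ)/def2-SVP in the gas phase. Beside it stands an 8.6 kcal/mol barrier in electronic energy above the complex of the two partners at ωB97M-V/def2-TZVP//B3LYP-D3(BJ)/def2-SVP in the gas phase.

How do the two forming bonds stand against each other at that point? At the transition state, N8-C7 and C2-C6 are about equally far along.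

And over the whole way, do they change together or one after the other? Along the path N8-C7 and C2-C6 change together. N8-C7 has made half of its change by 48% of the stretch of the path in which the bonds change, and C2-C6 has made half of its change by 50% of that stretch. The path runs in one stage.

Back to the same two bonds, C2-C6 and N8-C7. Next on the computed path, 74% of the way along the stretch of the path in which the bonds change, the electronic energy at B3LYP-D3(BJ)/def2-SVP in the gas phase lies 56.4 kcal/mol below the complex of the two partners; C2-C6 measures 1.71 Å (bond order 0.99), N8-C7 measures 1.61 Å (1.00). At 74% of that stretch the path is not yet at its end: the energy there lies 52.0 kcal/mol above the minimum at the product end of the path. For the step as a whole the calculation gives a -108.4 kcal/mol reaction energy in electronic energy between the minima at the two ends of the path at B3LYP-D3(BJ)/def2-SVP in the gas phase.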